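Two bonds have to be made in `CC(=O)/[CH:2]=[N+:5](\C)[CH2-:8].C[CH:3]=[CH2:6]>>CC(=O)[C@@H:2]1[N:5](C)[CH2:8][C@H:3](C)[CH2:6]1`, C2-C6 and C8-C3, and the alkene double bond C6-C3 drops to a single bond, as does the double bond C2-N5. The step drawn here, read from left to right, is a 1,3-dipolar cycloaddition of an azomethine ylide to an alkene. The ylide, `CC(=O)/[CH:2]=[N+:5](\C)[CH2-:8]`, carries formal charges on two neighbouring atoms: N5 is positive, and the methylene carbon C8 bonded to it is negative. N5 also bears a methyl group and stands in a double bond to C2, which bears one hydrogen and an acetyl group. The alkene, `C[CH:3]=[CH2:6]`, is propene: C3 bears a methyl group and one hydrogen, and C6 is the terminal methylene carbon. The product, `CC(=O)[C@H:2]1[CH2:6][C@@H:3](C)[CH2:8][N:5]1C`, is a neutral pyrrolidine whose new five-membered ring runs through N5, C2, C6, C3 and C8, with the acetyl group on C2 and the alkene's methyl group on C3; C2 and C3 are now stereocentres. The transition state is endo, with the methyl group on C3 as the reference group, and s-cis at the carbonyl group on C2. Barriers from the separated molecules, in electronic energy, in the gas phase, on geometries optimised at B3LYP-D3(BJ)/def2-SVP. +3.5 kcal/mol: by so much this step's barrier moves from B3LYP-D3(BJ)/def2-SVP, 2.3 kcal/mol, to ωB97M-V/def2-TZVP, 5.8 kcal/mol. The moves of 170 steps computed alike in its class have the median +3.7 kcal/mol; eight of ten of those steps lie between +2.4 kcal/mol and +5.0 kcal/mol: this step lies inside that span. The ωB97M-V/def2-TZVP barrier of a next step computed alike is estimated from its B3LYP-D3(BJ)/def2-SVP barrier by adding the class's median, and 1.3 kcal/mol is the allowance: in the class itself that held for eight of ten or more of the steps. By themselves this step's two barriers differ by 3.5 kcal/mol; the sum comes to 6.0 kcal/mol with the median, 0.2 kcal/mol away: within the allowance. The 170 steps counted include this step.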